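`O=c1o[c:9](C(F)(F)F)[cH:7][cH:5][cH:6]1.C[C:2]#[CH:4]>>C[C:2]1=[CH:4][C@H:6]2C(=O)O[C@:9]1(C(F)(F)F)[CH:7]=[CH:5]2`

`O=c1o[c:9](-c2ccccc2)[cH:7][cH:5][cH:6]1.C[C:2]#[CH:4]>>C[C:2]1=[CH:4][C@H:6]2C(=O)O[C@:9]1(c1ccccc1)[CH:7]=[CH:5]2`

Read from left to right, both reactions drawn here are of one class: each is a Diels-Alder reaction of a 2-pyrone with an alkyne.

One change between the two structures: the trifluoromethyl member has a trifluoromethyl group on C9 of the pyrone, and the phenyl member has a phenyl group on that same atom. The pyrone is a six-membered ring with one ring oxygen and a carbonyl carbon beside it; the other ring atoms are all carbon. Going round from the ring oxygen: C9, C7, C5, C6, then the carbonyl carbon. The partner in both members is propyne, with its methyl group on C2 and a hydrogen on C4.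

Two bonds form, C6-C4 and C9-C2, and as drawn no bond breaks. With the pyrone drawn in alternating bonds, C7-C9 drops to a single bond, C6-C5 drops to a single bond, and C5-C7 rises to a double bond. C4-C2 goes from a triple bond to a double bond. The varied group therefore sits directly on a reacting atom: C9 gains a bond to C2, the carbon that carries the methyl group.

Each product is a bicyclic lactone with C6 and C9 as bridgeheads. Three bridges join them: C4 and C2, C5 and C7, and the carbonyl carbon with the ring oxygen. C6 keeps its hydrogen, and C9 keeps the ring oxygen and the varied group.

A barrier means, for both members, the height above the separated molecules; no structure is optimised anew for either level: the geometries are those of B3LYP-D3(BJ)/def2-SVP; every barrier below is an electronic energy in the gas phase; a gap is called only where it is larger than 1.0 kcal/mol.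

The trifluoromethyl member comes to a barrier of 28.4 kcal/mol at B3LYP/def2-SVP, the phenyl member to one of 30.8 kcal/mol; the gap is 2.4 kcal/mol, and the lower barrier is the trifluoromethyl member's.

At B3LYP-D3(BJ)/def2-SVP one finds a barrier of 19.3 kcal/mol for the trifluoromethyl member and of 20.2 kcal/mol for the phenyl member: 0.9 kcal/mol apart, and so too close to call.

Between B3LYP/def2-SVP and B3LYP-D3(BJ)/def2-SVP the two barriers move by -9.1 kcal/mol (the trifluoromethyl member) and -10.6 kcal/mol (the phenyl member); the gap between the two, counted as the phenyl member's barrier less the trifluoromethyl member's, changes from +2.4 kcal/mol to +0.9 kcal/mol, by 1.5 kcal/mol.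

With 533 pairs of 315 reactions of this class counted, barriers move by 9.3 kcal/mol in the median, gaps by 0.9 kcal/mol, each taken without its sign; in eight of ten pairs the gap moves by 2.0 kcal/mol at most; counted over the 329 pairs whose gap is called at B3LYP/def2-SVP: the same order at B3LYP-D3(BJ)/def2-SVP in 238, the other order in 6, too close to call in 85; this pair is among those counted.

Should a further pair of this class come up, the gap at B3LYP/def2-SVP carries over to B3LYP-D3(BJ)/def2-SVP as it is, within 2.0 kcal/mol in eight cases of ten; a barrier by itself moves by 9.3 kcal/mol in the median, at least twice as far as a gap (0.9 kcal/mol); none of these numbers says how accurate either level is.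

For this pair the gap's move is 1.5 kcal/mol: within the 2.0 kcal/mol that covers eight cases of ten; the order of the two is called at B3LYP/def2-SVP and too close to call at B3LYP-D3(BJ)/def2-SVP.

How often such an estimate holds was counted on some computed cases of the class; for further cases it may hold less often.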